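Which bonds must be made and broken in `C[Si](C)(C)[C:5]1=[CH:9][C@@H:3](C)[S:6](=O)(=O)[CH2:7]1>>C[Si](C)(C)[C:5](/[CH:9]=[CH:3]\C)=[CH2:7].O=[S:6]=O`, and what does the computed barrier of this step come to?

As drawn, from left to right, this step is a cheletropic loss of sulfur dioxide from a 3-sulfolene to a diene.

C3-S6 and C7-S6 break, and both belong to S6, the sulfur atom that leaves with its two oxygen atoms as sulfur dioxide, `O=[S:6]=O`. The reactant `C[C@@H:3]1[CH:9]=[C:5]([Si](C)(C)C)[CH2:7][S:6]1(=O)=O` is a ring of five atoms, S6, C3, C9, C5 and C7, with a double bond between C5 and C9. C3 carries a hydrogen atom and a methyl group and is a stereocentre, C7 is a methylene group, C9 carries one hydrogen atom, and C5 carries the trimethylsilyl group. C9-C5 drops to a single bond. C3-C9 rises to a double bond, and C5-C7 rises to a double bond. The product `[CH2:7]=[C:5](/[CH:9]=[CH:3]\C)[Si](C)(C)C` is an open-chain diene running C7, C5, C9, C3. In it the trimethylsilyl group stands on the inner carbon C5, C7 is a terminal methylene group, and C3 is a terminal carbon with its methyl group and no stereocentre. Across C3-C9 the methyl group and C5 are drawn cis.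

No structure was relaxed in a solvent model: each such model acts on the gas-phase geometries as they are; every barrier here is an electronic energy at B3LYP-D3(BJ)/def2-SVP; every barrier is taken from the reactant at its lowest located minimum. From the gas phase to a conductor-like polarizable continuum model of toluene this step's barrier goes from 23.7 kcal/mol to 24.8 kcal/mol; that makes a shift of +1.1 kcal/mol. With 494 steps of this class counted, this change of medium moves the barrier by +0.7 kcal/mol in the median; +0.1 kcal/mol to +1.2 kcal/mol covers eight of ten steps; this step is one of the counted; it lies within that span. For a further step that belongs to this class, add 0.7 kcal/mol to the value in the gas phase, and the result estimates that step's barrier in the conductor-like model of toluene, in most cases within 0.6 kcal/mol, the span's greatest distance from the median; the margin tells how well the one medium's barrier can stand in for the other's, nothing on the continuum model's accuracy; more than half of the median shift is margin here (0.6 kcal/mol of 0.7 kcal/mol): the direction carries to a further step, the size much less so. Carried out on this step, the rule gives 23.7 kcal/mol plus 0.7 kcal/mol, that is 24.4 kcal/mol, beside 24.8 kcal/mol computed in the conductor-like model of toluene; the gap, 0.4 kcal/mol, lies inside the margin; without the 0.7 kcal/mol of the rule the gap is 1.1 kcal/mol.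

How often such an estimate holds was counted on some computed cases of the class; for further cases it may hold less often.

On the same geometries the more reliable ωB97M-V/def2-TZVP gives this step a gas-phase barrier of 39.4 kcal/mol.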